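Start with what sits on the reacting atoms of `COC(=O)[C@@:9]12C[C@@H](c3ccco3)[C@@H:4]([CH:3]=[CH:5]1)[O:8][C:6]2=O`. C9 carries the ester group and is bonded to C6, the carbonyl carbon of the lactone bridge. C4 carries the ring oxygen O8, and the carbon next to it bears the furyl group. C5 and C3 hold the double bond of the two-carbon bridge that links C9 to C4. The step as drawn is `COC(=O)[C@@:9]12C[C@@H](c3ccco3)[C@@H:4]([CH:3]=[CH:5]1)[O:8][C:6]2=O>>COC(=O)[C:9]1=[CH:5][CH:3]=[CH:4][C@H](c2ccco2)C1.O=[C:6]=[O:8]`. As drawn, from left to right, this step is a retro-Diels-Alder loss of carbon dioxide from the bicyclic adduct of a 2-pyrone and an alkene.

Which bonds change? Two bonds break, C9-C6 and C4-O8, and O8 leaves with C6 as carbon dioxide, where O8-C6 rises to a double bond. In the remaining ring, C9-C5 and C3-C4 each rise to a double bond, while C5-C3 drops to a single bond, so you end with a diene that carries the ester group on C9.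

How high should the climb be? The forecaster reasoned that two strong sigma bonds had to stretch at once with little charge separation for polar groups to help. It expected the forming linear carbon dioxide and the opening of the bicycle to ease that cost. And the energy of the whole step? The forecaster argued that the step should run downhill on the strength of the double bonds of carbon dioxide and a diene conjugated with the ester. It expected the opening of the bicycle to add to that gain. It thought that replacing a pair of sigma bonds by pi bonds would count against it.

Now to the calculation, where the level is ωB97M-V/def2-TZVP//B3LYP-D3(BJ)/def2-SVP in the gas phase and the energies are given in electronic energy, unless something else is named; a barrier is counted from the reactant at its lowest located minimum. How high is the saddle point? The calculation finds a barrier in electronic energy above the reactant at its lowest located minimum at ωB97M-V/def2-TZVP//B3LYP-D3(BJ)/def2-SVP in the gas phase that comes to 36.6 kcal/mol. For that climb, the blind forecast of 32.0 kcal/mol for the barrier in electronic energy above the reactant at its lowest located minimum at ωB97M-V/def2-TZVP//B3LYP-D3(BJ)/def2-SVP in the gas phase lies 4.6 kcal/mol under the calculated value.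

Where else can you count from? The minimum at the reactant end of the path is a starting point of its own, and it yields a barrier in electronic energy above the minimum at the reactant end of the path at ωB97M-V/def2-TZVP//B3LYP-D3(BJ)/def2-SVP in the gas phase that comes to 36.9 kcal/mol.

What happens when you keep the geometries and change the method? Keeping the structures of the saddle point and of the minima on both sides as B3LYP-D3(BJ)/def2-SVP gave them, the barrier in electronic energy above the reactant at its lowest located minimum in the gas phase is 29.8 kcal/mol at B3LYP-D3(BJ)/def2-SVP, 36.2 kcal/mol at M06-2X/6-311+G(d,p), 36.7 kcal/mol at M06-2X/def2-TZVP, 34.9 kcal/mol at PBE0-D3(BJ)/def2-SVP and 36.6 kcal/mol at ωB97M-V/def2-TZVP. And as shifts? Set against B3LYP-D3(BJ)/def2-SVP, M06-2X/6-311+G(d,p)//B3LYP-D3(BJ)/def2-SVP raises the barrier, counted from the reactant at its lowest located minimum, by 6.4 kcal/mol, both in electronic energy in the gas phase. With the other basis set of that functional, set against B3LYP-D3(BJ)/def2-SVP, M06-2X/def2-TZVP//B3LYP-D3(BJ)/def2-SVP raises the barrier, counted from the reactant at its lowest located minimum, by 6.9 kcal/mol, both in electronic energy in the gas phase. The third comparison runs the same way: set against B3LYP-D3(BJ)/def2-SVP, PBE0-D3(BJ)/def2-SVP//B3LYP-D3(BJ)/def2-SVP raises the barrier, counted from the reactant at its lowest located minimum, by 5.1 kcal/mol, both in electronic energy in the gas phase.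

Last comes the medium. Going from the gas phase to a conductor-like polarizable continuum model of acetonitrile at B3LYP-D3(BJ)/def2-SVP, in electronic energy, lowers the barrier, counted from the reactant at its lowest located minimum, by 1.8 kcal/mol. Next in the series, going from the gas phase to the SMD (solvation model based on density) continuum model of acetonitrile at B3LYP-D3(BJ)/def2-SVP, in electronic energy, lowers the barrier, counted from the reactant at its lowest located minimum, by 1.5 kcal/mol. The other solvent comes next: going from the gas phase to a conductor-like polarizable continuum model of toluene at B3LYP-D3(BJ)/def2-SVP, in electronic energy, moves the barrier, counted from the reactant at its lowest located minimum, by 0.9 kcal/mol, which counts as about the same. Its second model closes the series: going from the gas phase to the SMD (solvation model based on density) continuum model of toluene at B3LYP-D3(BJ)/def2-SVP, in electronic energy, moves the barrier, counted from the reactant at its lowest located minimum, by 0.7 kcal/mol, which counts as about the same.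

Where does the step lead? The calculation shows a reaction energy in electronic energy between the minima at the two ends of the path at ωB97M-V/def2-TZVP//B3LYP-D3(BJ)/def2-SVP in the gas phase that comes to -9.8 kcal/mol. You also find a reaction energy in electronic energy between the minima at the two ends of the path at B3LYP-D3(BJ)/def2-SVP in the gas phase that comes to -14.2 kcal/mol. The products have a reaction energy in electronic energy between the separate, relaxed molecules of the two sides at ωB97M-V/def2-TZVP//B3LYP-D3(BJ)/def2-SVP in the gas phase that comes to -6.6 kcal/mol. The blind forecast of -19.0 kcal/mol for the reaction energy in electronic energy between the separate, relaxed molecules of the two sides at ωB97M-V/def2-TZVP//B3LYP-D3(BJ)/def2-SVP in the gas phase lies 12.4 kcal/mol under the calculated value.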